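`C/[CH:6]=[CH:8]/[CH:4]=[CH2:5].O=C1OCC[C:9]1=[CH2:7]`

The reacting atoms C5, C4, C8, C6, C7 and C9 form a ring of six atoms at the saddle point of `C/[CH:6]=[CH:8]/[CH:4]=[CH2:5].O=C1OCC[C:9]1=[CH2:7]>>C[C@@H:6]1[CH:8]=[CH:4][CH2:5][C@:9]2(CCOC2=O)[CH2:7]1`. Two molecules stand on the left. In `[CH2:5]=[CH:4]/[CH:8]=[CH:6]/C`, a chain of four carbons, C5, C4, C8 and C6, carries two double bonds; C5 is a methylene end, and C6 bears the methyl group. In `[CH2:7]=[C:9]1CCOC1=O`, a five-membered ring holds the carbonyl group and a ring oxygen; C9, next to the carbonyl carbon, carries the methylene carbon C7 by a double bond. Two bonds form, C5-C9 and C6-C7. C4-C8 rises to a double bond. C5-C4, C8-C6 and C9-C7 each drop to a single bond. In `C[C@@H:6]1[CH:8]=[CH:4][CH2:5][C@:9]2(CCOC2=O)[CH2:7]1`, C9 belongs to two rings: the five-membered ring of the second molecule and the new ring closed through C5 and C7. As drawn, from left to right, this step is a Diels-Alder reaction. The saddle point at hand is the exo one.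

This saddle point and the minima on both sides were optimised at B3LYP-D3(BJ)/def2-SVP in the gas phase; each further level is a single point on those geometries. How far does the barrier differ from level to level, and how high does it stand at each? What happens to the reaction energy? Unless something else is named, barriers are counted from the separated molecules and given in electronic energy, in the gas phase, at B3LYP-D3(BJ)/def2-SVP.

The shifts come first. The first single point exchanges the basis set alone: with B3LYP-D3(BJ)/def2-SVP as the reference, B3LYP-D3(BJ)/6-31G(d)//B3LYP-D3(BJ)/def2-SVP moves the barrier, counted from the separated molecules, by no more than 0.3 kcal/mol, in electronic energy in the gas phase: the two values count as about the same. The second exchanges both functional and basis set: with B3LYP-D3(BJ)/def2-SVP as the reference, ωB97X-D/6-311+G(d,p)//B3LYP-D3(BJ)/def2-SVP gives a barrier, counted from the separated molecules, that is 5.6 kcal/mol higher, in electronic energy in the gas phase.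

Now the barriers themselves, starting from the reference level. The reference calculation assigns the step an 11.2 kcal/mol barrier in electronic energy above the separated molecules at B3LYP-D3(BJ)/def2-SVP in the gas phase. The single point with the exchanged basis set assigns it a 10.9 kcal/mol barrier in electronic energy above the separated molecules at B3LYP-D3(BJ)/6-31G(d)//B3LYP-D3(BJ)/def2-SVP in the gas phase. The single point with both exchanged assigns it a 16.8 kcal/mol barrier in electronic energy above the separated molecules at ωB97X-D/6-311+G(d,p)//B3LYP-D3(BJ)/def2-SVP in the gas phase.

The reaction energies compare the relaxed molecules of the left side with the relaxed product. The reference calculation arrives at a reaction energy that comes to -43.2 kcal/mol in electronic energy between the separate, relaxed molecules of the two sides at B3LYP-D3(BJ)/def2-SVP in the gas phase. The single point with the exchanged basis set gives a reaction energy that comes to -42.6 kcal/mol in electronic energy between the separate, relaxed molecules of the two sides at B3LYP-D3(BJ)/6-31G(d)//B3LYP-D3(BJ)/def2-SVP in the gas phase. The single point with both exchanged gives a reaction energy that comes to -46.0 kcal/mol in electronic energy between the separate, relaxed molecules of the two sides at ωB97X-D/6-311+G(d,p)//B3LYP-D3(BJ)/def2-SVP in the gas phase.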